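The question is which bonds change in the step `C=C/[CH:3]=[N+:2](/C)[CH2-:1].N#CC[CH:4]=[CH2:6]>>C=C[C@@H:3]1[N:2](C)[CH2:1][CH2:6][C@@H:4]1CC#N`, and what can be said of its barrier. The step drawn here, read from left to right, is a 1,3-dipolar cycloaddition of an azomethine ylide to an alkene.

C3-C4 and C1-C6 have to be made: these are the two new bonds, each between two carbon atoms. C4-C6 and N2-C3 each drop to a single bond. No atom leaves either molecule.

In the ylide, N2 stands between C1 and C3 and bears a formal positive charge and a methyl group. C1 is a methylene carbon with a formal negative charge, joined to N2 by a single bond. C3 carries one hydrogen and a vinyl group, and it is joined to N2 by a double bond. The alkene has a terminal methylene carbon, C6, and an inner carbon, C4, which carries one hydrogen and a cyanomethyl group. The vinyl group and the cyano group stand outside the bond changes: both are drawn unchanged in the product.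

The pairing is fixed by the labels. C3, the end of the ylide with the vinyl group, meets C4, the alkene carbon with the cyanomethyl group. C1, the bare methylene end, meets C6, the terminal carbon of the alkene.

New in the product is a five-membered ring of N2, C1, C6, C4 and C3, with no formal charges. C3 now bears the vinyl group and C4 the cyanomethyl group, side by side on the ring as two stereocentres, and N2 is a neutral ring nitrogen with its methyl group.

Both barriers are electronic energies in the gas phase, counted from the complex of the two partners, on geometries from B3LYP-D3(BJ)/def2-SVP. Counted from the separated molecules this step's barrier at B3LYP/def2-SVP is 4.6 kcal/mol: the two first bind to a complex 1.3 kcal/mol below them, and it is from that complex that the climb to the saddle point starts; so the barriers here count from it. Keep basis-set superposition in mind: with a double-zeta basis, partners that sit close use each other's basis functions, so the complex and the saddle point both come out a few kcal/mol too low relative to the separated molecules. 5.9 kcal/mol at B3LYP/def2-SVP, 3.6 kcal/mol at B3LYP-D3(BJ)/def2-SVP: this step's barrier moves by -2.3 kcal/mol between the two. That move has a median of -2.1 kcal/mol in its class (308 steps computed alike) and runs from -3.2 kcal/mol to -1.3 kcal/mol in eight of ten: this step lies inside that span. Add the class's median to a barrier at B3LYP/def2-SVP: in eight of ten or more of these steps the sum lay within 1.1 kcal/mol of the barrier at B3LYP-D3(BJ)/def2-SVP; on a next step of the class allow for as much. On this step itself 5.9 kcal/mol with the median added gives 3.8 kcal/mol, 0.2 kcal/mol from the 3.6 kcal/mol at B3LYP-D3(BJ)/def2-SVP: within that allowance; without the median added the miss is 2.3 kcal/mol; this step is one of the 308 steps counted.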